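The ring of five atoms in which the bonds change closes in the reaction `C[CH:4]=[N+:2]=[N-:5].COC[CH:8]=[S:7]>>COC[C@H:8]1[N:5]=[N:2][C@H:4](C)[S:7]1`. The step drawn here, read from left to right, is a 1,3-dipolar cycloaddition of a diazo compound to a thiocarbonyl group. The left side holds two molecules. One is diazoethane, whose carbon C4 carries a methyl group and one hydrogen; N2 bears a formal positive charge and the terminal N5 a formal negative charge. The other is a thioaldehyde, whose carbon C8 carries a methoxymethyl group and one hydrogen and is doubly bonded to S7. The right side holds one neutral molecule, the ring, closed by two new bonds: C4-S7 forms between the diazo carbon and sulfur, and N5-C8 forms between the terminal nitrogen and the thiocarbonyl carbon. C4-N2 drops to a single bond, and S7-C8 drops to a single bond. The formal charges on N2 and N5 are gone on the right side. C4 and C8 are stereocentres there, each drawn with a defined configuration. Throughout this class two molecules become one; energies, geometries and harmonic frequencies alike come from B3LYP-D3(BJ)/def2-SVP, gas phase; the two reaction energies told here are taken between the separate, relaxed molecules of the two sides, as the product side's energy less the reactant side's. This step's reaction energy is -36.8 kcal/mol in electronic energy and -32.3 kcal/mol with zero-point energy: a correction of +4.5 kcal/mol. Every vibration keeps some energy even at absolute zero, its zero-point energy; one molecule made from two has more vibrations than the two had together. Across all classes, over 22,029 computed steps in which two molecules become one (none larger than 28 non-hydrogen atoms), the middle one of the corrections is +4.5 kcal/mol; four in five stay between +3.4 kcal/mol and +5.6 kcal/mol; a step of an unknown class can go by this: add 4.5 kcal/mol to its electronic reaction energy, give or take 1.1 kcal/mol. That margin comes from the classes counted, most of them cycloadditions, and holds less often outside them. For the 71 steps counted in this class alone the correction has a median of +4.0 kcal/mol and spans +3.4 kcal/mol to +4.7 kcal/mol in four cases of five; this step lies inside that range. With the class known, add 4.0 kcal/mol to a further step's electronic reaction energy to get the one with zero-point energy, with a margin of 0.7 kcal/mol, as far as that range reaches from the median; such a margin covers the correction alone and says nothing of how accurate either reaction energy is. On this step the rule by the count of molecules gives -32.3 kcal/mol, which is the computed value to the tenth. The class's rule, worked likewise: -36.8 kcal/mol plus 4.0 kcal/mol gives -32.8 kcal/mol, 0.5 kcal/mol from the computed -32.3 kcal/mol, inside the class's margin of 0.7 kcal/mol; the nearer estimate is the coarser one.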